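Let's start from the drawing: `C=C/[C:4](COC)=[CH:1]\[CH:6]=[CH:7]/[CH3:8]>>C=C[C@H:4](COC)/[CH:1]=[CH:6]\[CH:7]=[CH2:8]`. Look at C4 on the left side. It carries a vinyl group and a methoxymethyl group, and it is doubly bonded to C1. From C1 the chain runs on through C6 and C7, with a double bond between C6 and C7, and it ends at C8, which is a methyl group. So what changes? H8 leaves C8 and arrives on C4: H8-C8 breaks and H8-C4 forms. Along the chain, C1-C4 drops to a single bond, C7-C6 drops to a single bond, C6-C1 rises to a double bond, and C8-C7 rises to a double bond. On the right side, C4 holds the former H8, the vinyl group and the methoxymethyl group, and C8 is a methylene end.

The step drawn here, read from left to right, is a [1,5]-sigmatropic hydrogen shift.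

What do you want to know about it? How high is the saddle point above the reactant? When somebody quotes you "the barrier" of this saddle point, which number do they mean? Does that number change with the kind of energy you pick? And where does the step end up?

Let's fix our terms: what follows is electronic energy at ωB97M-V/def2-TZVP on geometries from B3LYP-D3(BJ)/def2-SVP in the gas phase, with each barrier counted from the reactant at its lowest located minimum, wherever nothing else is named.

How high, then? The calculation finds a barrier that comes to 42.6 kcal/mol in electronic energy above the reactant at its lowest located minimum at ωB97M-V/def2-TZVP//B3LYP-D3(BJ)/def2-SVP in the gas phase. Keep in mind that every barrier from here on belongs to one and the same saddle point, and walk with me through the kinds of energy, one at a time.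

Bring in zero-point energy, and the step has a barrier that comes to 39.4 kcal/mol in electronic energy with zero-point energy above the reactant at its lowest located minimum at ωB97M-V/def2-TZVP//B3LYP-D3(BJ)/def2-SVP in the gas phase. What about enthalpy? The step carries a barrier that comes to 38.6 kcal/mol in enthalpy above the reactant at its lowest located minimum at ωB97M-V/def2-TZVP//B3LYP-D3(BJ)/def2-SVP in the gas phase. And free energy, with every vibration harmonic? Here you meet a barrier that comes to 40.8 kcal/mol in free energy (harmonic, 1 atm) above the reactant at its lowest located minimum at ωB97M-V/def2-TZVP//B3LYP-D3(BJ)/def2-SVP in the gas phase.

Now the soft vibrations get a treatment of their own. The treatment of low modes after Grimme gives each vibration an entropy between that of a harmonic oscillator and that of a free rotor, closer to the rotor the softer the vibration, while zero-point energy and enthalpy stay harmonic. With it, the step shows a barrier that comes to 40.5 kcal/mol in free energy (low modes after Grimme, 1 atm) above the reactant at its lowest located minimum at ωB97M-V/def2-TZVP//B3LYP-D3(BJ)/def2-SVP in the gas phase.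

What about the standard state? Go from the one standard state to the other. The harmonic treatment then gives a barrier that comes to 40.8 kcal/mol in free energy (harmonic, 1 M) above the reactant at its lowest located minimum at ωB97M-V/def2-TZVP//B3LYP-D3(BJ)/def2-SVP in the gas phase. The treatment after Grimme gives a barrier that comes to 40.5 kcal/mol in free energy (low modes after Grimme, 1 M) above the reactant at its lowest located minimum at ωB97M-V/def2-TZVP//B3LYP-D3(BJ)/def2-SVP in the gas phase.

Where does the step lead?

The step has a reaction energy of 4.9 kcal/mol in electronic energy between the minima at the two ends of the path at B3LYP-D3(BJ)/def2-SVP in the gas phase. The path shows a reaction energy of 2.2 kcal/mol in electronic energy between the minima at the two ends of the path at ωB97M-V/def2-TZVP//B3LYP-D3(BJ)/def2-SVP in the gas phase.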